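Start with the drawing: `O=C([C@H]1C[C@H:2]2[CH:3]=[CH:7][C@@H:1]1[N:8]=[N:9]2)C(F)(F)F>>O=C([C@H]1C[CH:2]=[CH:3][CH:7]=[CH:1]1)C(F)(F)F.[N:9]#[N:8]`. C1 carries N8, and it is joined to C7 and to the ring carbon that bears the trifluoroacetyl group. C2 carries N9, and it is joined to C3 and to the ring methylene. The trifluoroacetyl group stands next to C1, on no reacting atom itself. A double bond joins N8 and N9, and a second joins C3 and C7; both of these bridges link C1 with C2.

As drawn, from left to right, this step is a retro-Diels-Alder loss of dinitrogen from the bridged adduct of an azine and an alkene or allene.

Two bonds break, C2-N9 and N8-C1. In the drawn product C2-C3 and C1-C7 are double bonds, C7-C3 is single, and N9-N8 is the triple bond of dinitrogen.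

The forecaster reasoned that a fragmentation setting free so stable a diatomic would be strongly downhill. Such a step should have a transition state that resembles the reactant, and the forecaster concluded that it would be early. The forecaster expected the forming diene to stabilise the transition state, and that should keep the barrier down. The forecaster thought the electron-withdrawing trifluoroacetyl group would destabilise N8-C1 relative to C2-N9. N8-C1 should therefore lengthen ahead of C2-N9. The path should still run in a single stage, through one transition state and with no intermediate.

Take none of this on trust; test it against the calculation. Unless something else is named, an energy here is an electronic energy at B3LYP-D3(BJ)/def2-SVP in the gas phase and a barrier is counted from the minimum at the reactant end of the path. The charges are IAO charges and the bond orders are of Wiberg's kind, in the IAO basis.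

Where does the transition state lie? The transition state is reached at 25% of the stretch of the path in which the bonds change. At that spot, how long are C2-N9 and N8-C1? 25% of the way along the stretch of the path in which the bonds change, the electronic energy at B3LYP-D3(BJ)/def2-SVP in the gas phase lies 6.7 kcal/mol above the minimum at the reactant end of the path; C2-N9 measures 1.81 Å (bond order 0.60), N8-C1 measures 1.83 Å (0.58).

How high is that pass? The climb comes out as a barrier of 10.1 kcal/mol at ωB97M-V/def2-TZVP//B3LYP-D3(BJ)/def2-SVP in the gas phase, in electronic energy, above the minimum at the reactant end of the path. On the path itself the climb is a barrier of 6.7 kcal/mol at B3LYP-D3(BJ)/def2-SVP in the gas phase, in electronic energy, above the minimum at the reactant end of the path. The blind forecast of 26.0 kcal/mol for the barrier in electronic energy above the minimum at the reactant end of the path at B3LYP-D3(BJ)/def2-SVP in the gas phase proved 19.3 kcal/mol too high.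

How far along are the bonds at this saddle point? The blind forecast that the transition state would be early holds: judged by how far the bond changes have come at the transition state, 36% on average (under 40% early, over 60% late), the transition state is early; the per cent of the stretch says where it lies on the way, which is another measure.

In what sequence do C2-N9 and N8-C1 move? The blind forecast that N8-C1 would change before C2-N9 along the path does not hold: along the path N8-C1 and C2-N9 change together. And the midpoint of each change? N8-C1 has made half of its change by 34% of the stretch of the path in which the bonds change, and C2-N9 has made half of its change by 35% of that stretch.

And the shape of the whole path? The blind forecast that the path would run in one stage holds: the path has a single stage.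

Beyond the pass, what is left of C2-N9 and N8-C1? 75% of the way along the stretch of the path in which the bonds change, the electronic energy at B3LYP-D3(BJ)/def2-SVP in the gas phase lies 15.5 kcal/mol below the minimum at the reactant end of the path; C2-N9 measures 2.32 Å (bond order 0.11), N8-C1 measures 2.30 Å (0.11). The point at 75% of that stretch is not the path's end: its energy stands 21.2 kcal/mol above the minimum at the product end of the path. The step as a whole shows a -36.7 kcal/mol reaction energy at B3LYP-D3(BJ)/def2-SVP in the gas phase, in electronic energy, between the minima at the two ends of the path.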